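`CC1OC(=O)[N+:3](C)=[C-:1]1.[CH4:2]`

Three atoms make up the ring in which the bonds change at the saddle point: C1, C2 and H2. C1 is the ring carbon of `CC1[C-:1]=[N+:3](C)C(=O)O1` that is drawn with a negative charge, next to the positively charged N3, which carries a methyl group and is tied to the carbonyl carbon of the ring. C2 and H2 come from the other reactant, `[CH4:2]`. Reading across to `CC1OC(=O)[N:3](C)[CH:1]1[CH3:2]`, C1 ends up holding both the hydrogen and the methyl group. Three bonds are involved: C2-H2 breaks, C1-H2 forms and C1-C2 forms. All of this happens in the same step, `CC1OC(=O)[N+:3](C)=[C-:1]1.[CH4:2]>>CC1OC(=O)[N:3](C)[CH:1]1[CH3:2]`. In the drawn structures the formal charges on C1 and N3 are gone in the product.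

What does a chemist want from the calculation? How high is the barrier for pushing C1 into one of the bonds of `C`, and how far does that number move when the level of theory is changed?

A word on conventions comes in here: unless something else is named, an energy here is an electronic energy at B3LYP-D3(BJ)/def2-SVP in the gas phase, and a barrier is counted from the separated molecules. The saddle point and the minima on both sides were optimised at B3LYP-D3(BJ)/def2-SVP, and every other level is a single point on those geometries.

At the geometry's own level the calculation gives a barrier in electronic energy above the separated molecules at B3LYP-D3(BJ)/def2-SVP in the gas phase that comes to 26.7 kcal/mol. What does the dispersion term contribute to that number? With the term left out the calculation gives a barrier in electronic energy above the separated molecules at B3LYP/def2-SVP//B3LYP-D3(BJ)/def2-SVP in the gas phase that comes to 31.7 kcal/mol. As the calculation has it, at B3LYP-D3(BJ)/def2-SVP, in electronic energy, the D3(BJ) dispersion term lowers the barrier, counted from the separated molecules, by 5.0 kcal/mol.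

The next level on the same geometries yields a barrier in electronic energy above the separated molecules at M06-2X/def2-TZVP//B3LYP-D3(BJ)/def2-SVP in the gas phase that comes to 34.1 kcal/mol. By the calculation, going from B3LYP-D3(BJ)/def2-SVP to M06-2X/def2-TZVP//B3LYP-D3(BJ)/def2-SVP, in electronic energy in the gas phase, raises the barrier, counted from the separated molecules, by 7.4 kcal/mol.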